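Follow the step `C[C:8](C(C#N)C#N)([CH3:6])[N+:2](C)(C)[O-:1]>>C[C:8](C(C#N)C#N)=[CH2:6].C[N:2](C)[OH:1]` along its path, from the structures to the barrier, and state how its bonds change.

In the reactant `C[C:8]([CH3:6])(C(C#N)C#N)[N+:2](C)(C)[O-:1]`, C8 carries four groups: a methyl group, a second methyl group whose carbon is C6, a carbon with two cyano groups on it, and N2. N2 in turn carries two methyl groups and O1; N2 bears a formal positive charge and O1 a formal negative one. H6 is one of the three hydrogens on C6. The drawn products are `[CH2:6]=[C:8](C)C(C#N)C#N` and `C[N:2](C)[OH:1]`. Setting the two sides against each other, H6-O1 forms, H6-C6 breaks and C8-N2 breaks, while C6-C8 rises to a double bond. H6 thus moves from C6 to O1, and N2 parts from C8 with O1 and both of its methyl groups still on it. The carbon with the two cyano groups stays on C8.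

As drawn, from left to right, this step is a Cope elimination.

Three things are open: how high the barrier stands, where the transition state lies, and how the bonds change against one another. For what comes now, unless the sentence names something else, read every energy as electronic energy at B3LYP-D3(BJ)/def2-SVP in the gas phase and every barrier as measured from the minimum at the reactant end of the path. The charges are IAO charges and the bond orders are of Wiberg's kind, in the IAO basis. The path runs in one stage.

The atoms to look at are H6 and O1, along with C8 and N2, and in the calculation the point at 1% of the stretch of the path in which the bonds change has an electronic energy at B3LYP-D3(BJ)/def2-SVP in the gas phase of 4.5 kcal/mol above the minimum at the reactant end of the path, with 1.96 Å for H6-O1 (bond order 0.05), 1.10 Å for H6-C6 (0.89), 1.72 Å for C8-N2 (0.75).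

How high is the barrier? The climb comes out as a barrier of 12.9 kcal/mol in electronic energy above the minimum at the reactant end of the path at B3LYP-D3(BJ)/def2-SVP in the gas phase. Beside it stands a barrier of 22.7 kcal/mol in electronic energy above the minimum at the reactant end of the path at ωB97M-V/def2-TZVP//B3LYP-D3(BJ)/def2-SVP in the gas phase.

Where on the stretch does the transition state lie? The transition state comes at 57% of the stretch of the path in which the bonds change. What do the bond orders say of its position? Early or late is judged here by the bond orders: on average the three forming and breaking bonds have come 48% of their way at the transition state (early under 40%, late over 60%), which makes it central; the place on the way, in per cent of the stretch, is a second measure.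

Do H6-C6 and H6-O1 change one after the other or as a pair? Along the path H6-C6 and H6-O1 change together. Which of these two has come further at the transition state? At the transition state, H6-C6 and H6-O1 are about equally far along. And where on the stretch does each of the three bonds reach the middle of its change? C8-N2 has made half of its change by 52% of the stretch of the path in which the bonds change, H6-C6 has made half of its change by 58% of that stretch and H6-O1 has made half of its change by 59% of that stretch.

Look now at H6 and N2: the point at 97% of the stretch of the path in which the bonds change has an electronic energy at B3LYP-D3(BJ)/def2-SVP in the gas phase of 2.0 kcal/mol below the minimum at the reactant end of the path, with 0.98 Å for H6-O1 (bond order 0.79), 1.92 Å for H6-C6 (0.07), 2.55 Å for C8-N2 (0.07).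

The path goes on beyond the point at 97% of that stretch: the energy there is still 5.4 kcal/mol above the minimum at the product end of the path. The calculation gives a reaction energy that comes to -7.4 kcal/mol in electronic energy between the minima at the two ends of the path at B3LYP-D3(BJ)/def2-SVP in the gas phase.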